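`FC(F)(F)[C:5]([CH:2]=[CH2:4])=[CH2:6].O=C/[CH:3]=[CH:7]/Cl`

Notes to self on what "the barrier" means for this cycloaddition. The bonds change within a ring of six atoms: C4, C2, C5 and C6 from the diene `FC(F)(F)[C:5]([CH:2]=[CH2:4])=[CH2:6]`, C3 and C7 from the partner `O=C/[CH:3]=[CH:7]/Cl`. C5 bears the trifluoromethyl group, C3 the aldehyde group, C7 the chlorine. Two new bonds close the ring: C4-C3 forms and C6-C7 forms. Inside the diene, C4-C2 drops to a single bond, C5-C6 drops to a single bond, and C2-C5 rises to a double bond. In the other partner, C3-C7 drops to a single bond. What comes out is the cyclohexene `O=C[C@@H]1CC=C(C(F)(F)F)C[C@H]1Cl`. The saddle point is exo, with the diene s-cis.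

Questions to keep apart. How high is the barrier? From which starting point is it counted? What does each level say on the same geometries?

Convention before any energy: unless something else is named, an energy here is an electronic energy at ωB97M-V/def2-TZVP on geometries from B3LYP-D3(BJ)/def2-SVP in the gas phase, and a barrier is counted from the separated molecules. For this saddle point the calculation gives a 17.8 kcal/mol barrier in electronic energy above the separated molecules at ωB97M-V/def2-TZVP//B3LYP-D3(BJ)/def2-SVP in the gas phase.

Now the starting point. The two molecules can also meet in a complex on the way to the saddle point, and that complex is a zero of its own. Counting from there, the same saddle point has a 20.6 kcal/mol barrier in electronic energy above the complex of the two partners at ωB97M-V/def2-TZVP//B3LYP-D3(BJ)/def2-SVP in the gas phase. How far apart do the two zeros lie at the level of the geometry itself? There, counted from the complex of the two partners the barrier in electronic energy at B3LYP-D3(BJ)/def2-SVP in the gas phase is 4.9 kcal/mol higher than counted from the separated molecules. One caution: in a basis of this size each partner borrows the other's basis functions once the two are close, which lowers the complex and the transition state by a few kcal/mol against the separated molecules (basis-set superposition).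

Next the level, geometries kept as they are. Side by side, the barrier in electronic energy above the separated molecules in the gas phase, always with the saddle point and the minima on both sides as optimised at B3LYP-D3(BJ)/def2-SVP, comes to 10.6 kcal/mol at B3LYP-D3(BJ)/def2-SVP, 17.3 kcal/mol at M06-2X/def2-TZVP, 8.8 kcal/mol at PBE0-D3(BJ)/def2-SVP and 17.8 kcal/mol at ωB97M-V/def2-TZVP. As shifts against the geometry's own level: going from B3LYP-D3(BJ)/def2-SVP to M06-2X/def2-TZVP//B3LYP-D3(BJ)/def2-SVP, in electronic energy in the gas phase, raises the barrier, counted from the separated molecules, by 6.7 kcal/mol. In the other direction, going from B3LYP-D3(BJ)/def2-SVP to PBE0-D3(BJ)/def2-SVP//B3LYP-D3(BJ)/def2-SVP, in electronic energy in the gas phase, lowers the barrier, counted from the separated molecules, by 1.8 kcal/mol.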